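In the step `O=C[C:9]1=[CH:8][CH2:2][S:7](=O)(=O)[CH2:1][CH:10]=[CH:4]1>>O=C/[C:9]([CH:8]=[CH2:2])=[CH:4]/[CH:10]=[CH2:1].O=[S:7]=O`, the sulfonyl group at S7 stands between two methylene groups, C1 and C2, and a formyl group sits on C9. The step drawn here, read from left to right, is a cheletropic loss of sulfur dioxide from a 2,7-dihydrothiepine 1,1-dioxide to a hexa-1,3,5-triene whose middle double bond is cis along the chain. The reactant, `O=C[C:9]1=[CH:8][CH2:2][S:7](=O)(=O)[CH2:1][CH:10]=[CH:4]1`, is a single ring of seven atoms, six carbons and one sulfur, with two carbon-carbon double bonds. These double bonds are drawn as C8-C9 and C4-C10, and C4 is joined to C9 by a single bond. C4, C8 and C10 each carry one hydrogen, while C9 carries none. Two molecules stand on the product side. One is the open-chain triene `[CH2:1]=[CH:10]/[CH:4]=[C:9](\[CH:8]=[CH2:2])C=O`, whose six carbons run C2, C8, C9, C4, C10, C1. The other is sulfur dioxide, `O=[S:7]=O`, in which S7 keeps its two oxygens. C2-S7 breaks and C1-S7 breaks, which leaves S7 with no bond to carbon and opens the ring. No atom gains a new neighbour: the new bonds of the product side are double bonds between carbons already joined. C2-C8 rises to a double bond, C9-C4 rises to a double bond and C10-C1 rises to a double bond. C8-C9 drops to a single bond and C4-C10 drops to a single bond. C1 and C2 end as the two methylene ends of the chain. A single level serves throughout, B3LYP-D3(BJ)/def2-SVP in the gas phase, for geometries and harmonic frequencies too; in this class one molecule becomes two; a reaction energy here is the product side's energy less the reactant side's, taken between the separate, relaxed molecules of the two sides; free energies are for ideal gases at 298.15 K, each species at 1 atm. This step's reaction energy is 11.0 kcal/mol in electronic energy and -6.6 kcal/mol in free energy: a correction of -17.6 kcal/mol. One molecule ends as two, so vibration has turned into free motion: the entropy term alone comes to -14.9 kcal/mol; the rest of the correction, -2.7 kcal/mol, is zero-point energy and thermal enthalpy. Over all 8,144 computed steps in which one molecule becomes two, whatever their class, none larger than 24 non-hydrogen atoms, the middle one of the corrections is -15.1 kcal/mol; four in five stay between -17.1 kcal/mol and -13.3 kcal/mol; for a similar step of a class not counted here: take 15.1 kcal/mol off its electronic reaction energy; margin 2.0 kcal/mol. That margin comes from the steps counted, most of which lose a small molecule, and does not hold for every class: many steps that split a molecule take off about 18 kcal/mol. In this one class 137 steps are counted: median correction -18.0 kcal/mol, four fifths of them between -18.7 kcal/mol and -17.6 kcal/mol; this step's own correction lies at the upper end of that range. The reaction energy in free energy of a further step of this class is estimated by its electronic reaction energy less 18.0 kcal/mol, the margin being 0.7 kcal/mol, that range's farthest reach from its median; the two margins come from how far the corrections scatter; the error of the level itself is in neither. On this step the coarser rule gives -4.1 kcal/mol against -6.6 kcal/mol computed: 2.5 kcal/mol apart, outside the coarser rule's margin of 2.0 kcal/mol. The class's rule on this step: 11.0 kcal/mol less 18.0 kcal/mol gives -7.0 kcal/mol, 0.4 kcal/mol from the computed -6.6 kcal/mol, inside the class's margin of 0.7 kcal/mol; of the two the class's rule lands nearer. On the same geometries the more reliable ωB97M-V/def2-TZVP gives this step an electronic reaction energy of +20.1 kcal/mol. In free energy that makes +2.5 kcal/mol, which is uphill, not downhill.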